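`Clc1ccc([C:4]#[N+:3][S-:6])cc1.CO[CH:5]=[CH2:7]`

Start with what is drawn. Every varied reactant is built on a chain of three atoms: C4, N3, S6. C4 is triply bonded to N3, with a plus charge on N3 and a minus charge on S6. The partner is always `[CH2:7]=[CH:5]OC`. That alkene bears a methoxy group on C5, and C7 is a bare methylene end. So an oxygen sits next to one reacting carbon, and only hydrogens sit on the other.

I write out one member in full: `Clc1ccc([C:4]#[N+:3][S-:6])cc1.CO[CH:5]=[CH2:7]>>CO[C@H:5]1[C:4](c2ccc(Cl)cc2)=[N:3][S:6][CH2:7]1`. C4-C5 forms. S6-C7 forms. C5-C7 drops to a single bond. C4-N3 is drawn triple on the left and double on the right. Two bonds form, and none breaks. The product `CO[C@@H]1CSN=C1c1ccc(Cl)cc1` holds a five-membered ring.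

Now the group on C4. `[S-:6][N+:3]#[C:4]c1ccc(Cl)cc1` has a benzene ring on C4, with chlorine para to the attachment. `Fc1ccccc1[C:4]#[N+:3][S-:6]` also has a benzene ring on C4, and its fluorine stands ortho, on the ring carbon next to the attachment. `COC(=O)C[C:4]#[N+:3][S-:6]` has a methylene group on C4, and that methylene carries the ester group. `CCC[C:4]#[N+:3][S-:6]` has a plain three-carbon chain on C4. I sort them into two pairs: two rings joined directly to C4, and two saturated chains joined through a methylene.

From the structures alone, one would expect the filled alkene orbital to feed the empty orbital of the nitrile sulfide. A better electron acceptor should then have a lower barrier. The forecaster thought that the propyl group would feed electrons in and give the highest barrier. The forecaster judged that the ester chain would help through its inductive pull, but that the saturated spacer would limit the benefit. The forecaster argued that the two aryl rings would conjugate with the reacting carbon and lower the acceptor orbital. The para chlorine should add a clean pull at no cost, and that should give the 4-chlorophenyl member the lowest barrier. The forecaster reasoned that the ortho fluorine would twist its ring out of conjugation (a mistake for this linear reactant, whose triple bond conjugates with the ring at any rotation) and get in the way of the approach. That should leave the 2-fluorophenyl member behind the ester chain and ahead of propyl.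

Now I commit to energies. Energies are given in electronic energy at ωB97M-V/def2-TZVP//B3LYP-D3(BJ)/def2-SVP in the gas phase, unless something else is named, and a barrier is counted from the separated molecules. The blind forecast that the barriers would rise in the order the 4-chlorophenyl member, the (methoxycarbonyl)methyl member, the 2-fluorophenyl member and the propyl member does not hold: in rising order of the barrier in electronic energy above the separated molecules at ωB97M-V/def2-TZVP//B3LYP-D3(BJ)/def2-SVP in the gas phase: the (methoxycarbonyl)methyl member, 11.2 kcal/mol; the 4-chlorophenyl member, 12.8 kcal/mol, and the 2-fluorophenyl member, 13.0 kcal/mol, and the propyl member, 13.1 kcal/mol, about the same. Across the four, the calculation leaves a range of 1.9 kcal/mol between the lowest and the highest value of the barrier in electronic energy above the separated molecules at ωB97M-V/def2-TZVP//B3LYP-D3(BJ)/def2-SVP in the gas phase in the series.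

One quantity at a time. I take the reaction energy. In the calculation, in rising order of the reaction energy in electronic energy between the separate, relaxed molecules of the two sides at ωB97M-V/def2-TZVP//B3LYP-D3(BJ)/def2-SVP in the gas phase: the (methoxycarbonyl)methyl member, -49.8 kcal/mol; the 4-chlorophenyl member, -48.2 kcal/mol; the 2-fluorophenyl member, -46.9 kcal/mol; the propyl member, -45.4 kcal/mol.

Next, the geometry of the saddle point, starting at the bond to the methoxy-bearing carbon. In rising order of the length of C4-C5 at the transition state: the propyl member, 2.15 Å; the (methoxycarbonyl)methyl member, 2.19 Å, and the 2-fluorophenyl member, 2.19 Å, and the 4-chlorophenyl member, 2.19 Å, about the same.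

Now the bond to sulfur. The optimised structures have an S6-C7 distance of 2.66 Å at the transition state of the 4-chlorophenyl member, an S6-C7 distance of 2.64 Å at the transition state of the 2-fluorophenyl member and an S6-C7 distance of 2.69 Å at the transition state of the (methoxycarbonyl)methyl member. The remaining member has an S6-C7 distance of 2.68 Å at the transition state of the propyl member.

I want bond orders next. By bond order is meant the Wiberg bond order in the IAO basis, at B3LYP-D3(BJ)/def2-SVP. On average the two forming bonds stand at 32% of their change in bond order at the transition state of the 4-chlorophenyl member, and on average the two forming bonds stand at 33% of their change in bond order at the transition state of the 2-fluorophenyl member. On average the two forming bonds stand at 31% of their change in bond order at the transition state of the (methoxycarbonyl)methyl member, and on average the two forming bonds stand at 33% of their change in bond order at the transition state of the propyl member. The transition state is early in all four members.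

One last question: how evenly do the two new bonds share the work? The calculation assigns a synchronicity of 0.95 at the transition state of the 4-chlorophenyl member, a synchronicity of 0.96 at the transition state of the 2-fluorophenyl member and a synchronicity of 0.95 at the transition state of the (methoxycarbonyl)methyl member. I also have a synchronicity of 0.94 at the transition state of the propyl member.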